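Student: How high is the barrier for `C=[C:2]([CH:9]=[O:3])[NH:8]N>>C=[C:2]1[O:3][C@@H:9]1[NH:8]N`, and what does its transition state look like?

Tutor: The forecaster pictured at once a concerted shift of N8 from C2 to C9, coupled to ring closure. Let us read the drawing with that thought in mind. In the reactant N8 sits on C2, and C2 also carries the methylene group and C9, the aldehyde carbon with its oxygen O3. In the product N8 sits on C9, and O3 bridges C2 and C9 in a ring of three atoms, with the methylene group still on C2. So N8-C2 breaks, N8-C9 forms, C2-O3 forms, and the C9-O3 double bond drops to a single bond.

The forecaster reasoned that the reactant should be a planar, delocalized system, stabilized by donation from N8 into the unsaturated chain. It reasoned that the product would trade that conjugation for a three-membered ring, so the transition state should resemble the product. N8 would have to pass over the C2-C9 bond in a bridging geometry, with both partial bonds to it long and roughly equal. O3 would have to fold toward C2 in the same motion, against the stiffness of the former carbonyl. The forecaster concluded that the barrier should stand above those of ordinary pericyclic steps, and that the transition state should be late. It guessed one figure for the barrier and one for each distance to N8.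

Now take the questions one at a time, starting with the height. For that we need a convention: energies are given in electronic energy at ωB97M-V/def2-TZVP//B3LYP-D3(BJ)/def2-SVP in the gas phase, unless something else is named, and a barrier is counted from the minimum at the reactant end of the path. Getting from the reactant over the saddle point costs a barrier in electronic energy above the minimum at the reactant end of the path at ωB97M-V/def2-TZVP//B3LYP-D3(BJ)/def2-SVP in the gas phase that comes to 91.8 kcal/mol. The blind forecast of 55.0 kcal/mol for the barrier in electronic energy above the minimum at the reactant end of the path at ωB97M-V/def2-TZVP//B3LYP-D3(BJ)/def2-SVP in the gas phase lies 36.8 kcal/mol under the calculated value. The step as a whole carries a reaction energy of 24.4 kcal/mol in electronic energy between the minima at the two ends of the path at ωB97M-V/def2-TZVP//B3LYP-D3(BJ)/def2-SVP in the gas phase.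

Next comes the geometry, with the three bonds taken in turn. Begin with the bond that N8 gives up. The calculation has an N8-C2 distance of 1.38 Å at the reactant end of the path and an N8-C2 distance of 2.12 Å at the transition state. The forecast of 2.00 Å for N8-C2 is 0.12 Å shorter than the calculated value and counts as a hit. Move on to the new bond on C9. Here the optimised structures give an N8-C9 distance of 1.38 Å at the product end of the path and an N8-C9 distance of 1.52 Å at the transition state. The forecast of 1.90 Å for N8-C9 is 0.38 Å longer than the calculated value. That leaves the closure onto oxygen, where the structures show a C2-O3 distance of 2.23 Å and a C2-O3 distance of 1.34 Å at the product end of the path.

What motion carries the molecule across the saddle point? The transition state has a single imaginary frequency of 387i cm-1. In that motion, N8-C2 makes up 51% of the stretching of the three forming and breaking bonds in the imaginary mode. C2-O3 makes up 36% of the stretching of the three forming and breaking bonds in the imaginary mode, and N8-C9 makes up 13% of the stretching of the three forming and breaking bonds in the imaginary mode.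

Now for the electrons, and a definition to go with them: by bond order is meant the Wiberg bond order in the IAO basis, by charge the IAO charge, at B3LYP-D3(BJ)/def2-SVP. The three changing bonds carry a bond order of 0.80 for N8-C9 at the transition state, a bond order of 0.37 for N8-C2 and a bond order of 0.32 for C2-O3. The old double bond C9-O3 stands with a bond order of 1.25 for C9-O3. The atom to watch is the oxygen, and O3 carries a charge of -0.38 e on O3 at the reactant end of the path and a charge of -0.59 e on O3 at the transition state.

How do the bond changes line up along the path? Along the path the bonds change in one stage. Along the path N8-C9 and N8-C2 change together, and along the path N8-C2 changes before C2-O3.

The remaining question is where the transition state stands on the path. N8-C9 stands at 69% of its change in bond order at the transition state, and N8-C2 stands at 68% of its change in bond order. C2-O3 stands at 26% of its change in bond order. On average the three forming and breaking bonds stand at 54% of their change in bond order. The blind forecast that the transition state would be late does not hold: the transition state is central.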